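`[CH:6]#[N+:4][CH2-:2].FC(F)(F)[C:1]1=[CH:5]CCCC1>>FC(F)(F)[C@:1]12CCCC[C@H:5]1[CH2:2][N:4]=[CH:6]2`

`[CH:6]#[N+:4][CH2-:2].CC[C:1]1=[CH:5]CCCC1>>CC[C@@:1]12CCCC[C@@H:5]1[CH2:2][N:4]=[CH:6]2`

Each of the two reactions drawn here, read from left to right, is a 1,3-dipolar cycloaddition of a nitrile ylide to an alkene.

Same in both: one partner is the nitrile ylide, a chain of three atoms. C6 carries one hydrogen and is triple-bonded to N4, which has the formal plus charge; N4 is joined to C2, a methylene end with the formal minus charge. The other partner is a cyclohexene in each member, with the ring double bond C1-C5; C5 carries one hydrogen. The bond changes are shared too: C6-C1 forms and C2-C5 forms, so the two ends of the ylide close onto the two alkene carbons. C1-C5 drops to a single bond, and the carbon-nitrogen triple bond of the ylide appears as a double bond in the product. Nothing is drawn as breaking outright. The one change is the group on C1: the trifluoromethyl member has a trifluoromethyl group there, the ethyl member an ethyl group. That group sits directly on a reacting atom, the one that takes on the new bond to C6. Each product is a bicyclic imine: a five-membered ring of C1, C5, C2, N4 and C6, fused along C1-C5 to the six-membered carbon ring, with the varied group on C1.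

Either member's barrier starts from the separated molecules; each structure is optimised at B3LYP-D3(BJ)/def2-SVP, and the harmonic frequencies are computed on it at the same level; the barriers are given at B3LYP-D3(BJ)/def2-SVP, in the gas phase, all of them; which barrier is the lower is said only for gaps over 1.0 kcal/mol; for the free energies every molecule counts as an ideal gas at 1 atm and 298.15 K; at the saddle point the two molecules move as one: of two molecules' translation and rotation only one molecule's is left, and the free energy counts that loss where the electronic energy does not. The barriers in electronic energy are 5.6 kcal/mol for the trifluoromethyl member and 11.0 kcal/mol for the ethyl member: the two lie 5.4 kcal/mol apart, and the trifluoromethyl member has the lower barrier. In free energy the calculation gives 19.2 kcal/mol for the trifluoromethyl member and 24.3 kcal/mol for the ethyl member; the gap is 5.1 kcal/mol, and the lower barrier is the trifluoromethyl member's. From electronic energy to free energy the trifluoromethyl member's barrier moves by +13.6 kcal/mol and the ethyl member's by +13.3 kcal/mol: the gap (the ethyl member's barrier less the trifluoromethyl member's) goes from +5.4 kcal/mol to +5.1 kcal/mol and so moves by 0.3 kcal/mol. Taking the counted pairs of the class together, 128 pairs of 130 reactions, 13.2 kcal/mol is the median size of a barrier's move and 0.3 kcal/mol that of a gap's; eight of ten gaps move by 0.7 kcal/mol or less; 94 of the pairs have a gap that is called in electronic energy: in free energy the order is kept in 92 of these, turned round in none and too close to call in 2; the class's count takes in this pair too. Turning to a further pair of the class, take the gap in electronic energy as the estimate of the gap in free energy, usually to within 0.7 kcal/mol; against a gap's 0.3 kcal/mol, a barrier's own median move is 13.2 kcal/mol: twice as much or more; these numbers are on the change of the kind of energy alone, not on how true the harmonic treatment is. The gap of this pair moves by 0.3 kcal/mol, which lies within the 0.7 kcal/mol that covers eight cases of ten; the order of the two holds, with the trifluoromethyl member the lower in electronic energy as in free energy.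

How often such an estimate holds was counted on some computed cases of the class; for further cases it may hold less often.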